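We begin with the ring of atoms in which the bonds change, and we write the step on the board to see it: `CC(C)/[CH:8]=[S+:6]/[O-:3].C[C:1](c1ccoc1)=[CH2:7]>>CC(C)[C@H:8]1[S:6][O:3][CH2:7][C@@:1]1(C)c1ccoc1`. As drawn, from left to right, this step is a 1,3-dipolar cycloaddition of a sulfine (a thiocarbonyl oxide) to an alkene. At the saddle point the reacting atoms form a ring of five atoms: C8, S6 and O3 from the sulfine `CC(C)/C=[S+]/[O-]`, C1 and C7 from the alkene `C=C(C)c1ccoc1`.

Let us walk round the structures as drawn. C8 carries the isopropyl group and a hydrogen, S6 bears a formal positive charge, and O3 bears a formal negative one. C1 carries a methyl group and a furan ring, and C7 is the methylene end. C8-C1 forms, and O3-C7 forms. C1-C7 drops to a single bond, and C8-S6 drops to a single bond. The shape at the saddle point is exo, with the methyl group as the reference group.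

We locate this saddle point and the minima on both sides by optimisation at B3LYP-D3(BJ)/def2-SVP, and each other level we use is a single point on those geometries. Two questions stay open. How much does the barrier differ from one level to the next? And what does the reaction energy come to at each level? Before any energy, a word on the convention: the level is B3LYP-D3(BJ)/def2-SVP in the gas phase and the energies are given in electronic energy, unless something else is named; a barrier is counted from the separated molecules.

Let us take the shifts before the barriers, one level at a time. We begin with the dispersion term on its own. At B3LYP-D3(BJ)/def2-SVP, in electronic energy, the D3(BJ) dispersion term lowers the barrier, counted from the separated molecules, by 13.5 kcal/mol. Next we hold the geometries and change the basis set. In electronic energy in the gas phase, the change from B3LYP-D3(BJ)/def2-SVP to B3LYP-D3(BJ)/def2-TZVP//B3LYP-D3(BJ)/def2-SVP raises the barrier, counted from the separated molecules, by 10.0 kcal/mol. Now we turn to the other functional, with two basis sets, again as single points. With the first of these two levels, in electronic energy in the gas phase, the change from B3LYP-D3(BJ)/def2-SVP to M06-2X/6-311+G(d,p)//B3LYP-D3(BJ)/def2-SVP raises the barrier, counted from the separated molecules, by 4.7 kcal/mol. With the second, in electronic energy in the gas phase, the change from B3LYP-D3(BJ)/def2-SVP to M06-2X/def2-TZVP//B3LYP-D3(BJ)/def2-SVP raises the barrier, counted from the separated molecules, by 11.8 kcal/mol.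

And the barrier itself, level by level, in that same order? On the geometries optimised at B3LYP-D3(BJ)/def2-SVP, the saddle point's and those of the minima on both sides, the barrier in electronic energy above the separated molecules in the gas phase comes to 8.6 kcal/mol at B3LYP-D3(BJ)/def2-SVP, 22.1 kcal/mol at B3LYP/def2-SVP, 18.5 kcal/mol at B3LYP-D3(BJ)/def2-TZVP, 13.3 kcal/mol at M06-2X/6-311+G(d,p) and 20.4 kcal/mol at M06-2X/def2-TZVP.

Now the reaction energy, and we keep the order of the levels. The calculation puts the step at a -39.5 kcal/mol reaction energy in electronic energy between the separate, relaxed molecules of the two sides at B3LYP-D3(BJ)/def2-SVP in the gas phase. Next in the order comes a -26.8 kcal/mol reaction energy in electronic energy between the separate, relaxed molecules of the two sides at B3LYP/def2-SVP//B3LYP-D3(BJ)/def2-SVP in the gas phase. Then we have a -20.6 kcal/mol reaction energy in electronic energy between the separate, relaxed molecules of the two sides at B3LYP-D3(BJ)/def2-TZVP//B3LYP-D3(BJ)/def2-SVP in the gas phase. After it stands a -43.6 kcal/mol reaction energy in electronic energy between the separate, relaxed molecules of the two sides at M06-2X/6-311+G(d,p)//B3LYP-D3(BJ)/def2-SVP in the gas phase. The last of the five is a -31.8 kcal/mol reaction energy in electronic energy between the separate, relaxed molecules of the two sides at M06-2X/def2-TZVP//B3LYP-D3(BJ)/def2-SVP in the gas phase.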